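Both reactions start from the same molecule, `Fc1ccccc1[C:4]#[N+:9][S-:1]`, in which C4 carries a fluorophenyl ring and is triple-bonded to N9, with S1 at the end of the chain. N9 bears a formal positive charge and S1 a formal negative one. The partner is a terminal alkyne, `[CH:3]#[C:2]C(F)(F)F` in one member and `[CH:3]#[C:2]SC` in the other. In both alkynes C3 bears hydrogen. The one change is the group on C2: trifluoromethyl in one member, methylthio in the other. Two bonds form, C4-C2 and S1-C3, and the varied group therefore stands directly on an atom that gains a bond. The products, `Fc1ccccc1-c1nscc1C(F)(F)F` and `CSc1csnc1-c1ccccc1F`, each contain a five-membered ring of sulfur, nitrogen and three carbons.

From these structures one would expect the two groups to act on the triple bond in opposite senses. The forecaster reasoned that the controlling interaction would run from the filled orbital of the three-atom partner to the empty orbital of the alkyne. It expected the trifluoromethyl group to draw electron density out of the triple bond and to lower that empty orbital. The forecaster argued that the methylthio group would donate a sulfur lone pair into the triple bond, and that this would leave the empty orbital higher. The forecaster concluded that the trifluoromethyl member would have the lower barrier, and it guessed how wide the gap between the two would be.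

What follows is electronic energy at ωB97M-V/def2-TZVP on geometries from B3LYP-D3(BJ)/def2-SVP in the gas phase wherever nothing else is named, with each barrier counted from the separated molecules. The blind forecast that the trifluoromethyl member would have the lower barrier holds: the barrier in electronic energy above the separated molecules at ωB97M-V/def2-TZVP//B3LYP-D3(BJ)/def2-SVP in the gas phase for the trifluoromethyl member, 6.3 kcal/mol, is lower than that for the methylthio member, 8.9 kcal/mol. As for the separation, the blind forecast of 2.0 kcal/mol for the gap by which the trifluoromethyl member would lie below the other, both barriers taken in electronic energy above the separated molecules at ωB97M-V/def2-TZVP//B3LYP-D3(BJ)/def2-SVP in the gas phase, came out 0.6 kcal/mol too small, which counts as a hit. Going from trifluoromethyl to methylthio on C2, the barrier in electronic energy above the separated molecules at ωB97M-V/def2-TZVP//B3LYP-D3(BJ)/def2-SVP in the gas phase of the methylthio member lies 2.6 kcal/mol above that of the trifluoromethyl member. In the same pair, the barrier in electronic energy above the separated molecules at B3LYP-D3(BJ)/def2-SVP in the gas phase for the methylthio member, 5.6 kcal/mol, is higher than that for the trifluoromethyl member, 2.8 kcal/mol.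

Now the transition states of the two members. Charges are IAO charges and bond orders are Wiberg bond orders in the IAO basis, at B3LYP-D3(BJ)/def2-SVP. The bonds to ask about are C4-C2, at the carbon that carries the varied group, and S1-C3, at the carbon that carries hydrogen. The transition state is early in both members, and the two members are about the same in the mean share of their change in bond order that the two forming bonds have made, the charge on C4, the charge on S1 and the synchronicity, all at the transition state. The alkyne carbons come next. On C2, the charge on C2 at the transition state of the methylthio member, -0.25 e, is more negative than that at the transition state of the trifluoromethyl member, -0.16 e. On its neighbour C3, the charge on C3 at the transition state of the trifluoromethyl member, -0.15 e, is more positive than that at the transition state of the methylthio member, -0.23 e. Where the step ends, the reaction energy in electronic energy between the separate, relaxed molecules of the two sides at ωB97M-V/def2-TZVP//B3LYP-D3(BJ)/def2-SVP in the gas phase for the methylthio member, -85.7 kcal/mol, is higher than that for the trifluoromethyl member, -91.6 kcal/mol.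

Does the charge on C3 at the transition state go along with the barrier in this pair?

In this pair the lower barrier in electronic energy above the separated molecules at ωB97M-V/def2-TZVP//B3LYP-D3(BJ)/def2-SVP in the gas phase goes with the less negative charge on C3 at the transition state.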